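Question: how high is the barrier of the step `F/[CH:3]=[CH:7]/[CH:1]=[CH2:4].CC(C)C(=O)[CH:9]=[CH2:6]>>CC(C)C(=O)[C@@H:9]1[CH2:4][CH:1]=[CH:7][C@H:3](F)[CH2:6]1`, and what does the quoted number depend on?

Fluorine sits on C3, a terminal carbon of the chain C3, C7, C1, C4. The ketone carrying the isopropyl group sits on C9, and C6 is the methylene end of its double bond. Bonds C4-C9 and C3-C6 form and close a ring of six atoms. C7-C3, C4-C1 and C9-C6 each drop to a single bond, and C1-C7 rises to a double bond. The step drawn here, read from left to right, is a Diels-Alder reaction. The transition state on this path is endo, with the ketone's carbonyl group s-cis to the C9-C6 double bond.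

The forecaster reasoned that fluorine on the diene should ease the barrier a little. It expected only moderate activation of the dienophile and some cost from the isopropyl group. The forecaster reasoned that trading two pi bonds for two sigma bonds should be strongly downhill.

Unless something else is named, barriers are counted from the separated molecules and given in electronic energy, in the gas phase, at ωB97M-V/def2-TZVP//B3LYP-D3(BJ)/def2-SVP. The calculation arrives at a barrier that comes to 15.4 kcal/mol in electronic energy above the separated molecules at ωB97M-V/def2-TZVP//B3LYP-D3(BJ)/def2-SVP in the gas phase. The blind forecast of 18.0 kcal/mol for the barrier in electronic energy above the separated molecules at ωB97M-V/def2-TZVP//B3LYP-D3(BJ)/def2-SVP in the gas phase lies 2.6 kcal/mol over the calculated value.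

The kind of energy comes first. The next entry is a barrier that comes to 17.3 kcal/mol in electronic energy with zero-point energy above the separated molecules at ωB97M-V/def2-TZVP//B3LYP-D3(BJ)/def2-SVP in the gas phase. Thermal terms then lead to a barrier that comes to 16.3 kcal/mol in enthalpy above the separated molecules at ωB97M-V/def2-TZVP//B3LYP-D3(BJ)/def2-SVP in the gas phase. Free energy comes next, with a barrier that comes to 30.6 kcal/mol in free energy (harmonic, 1 atm) above the separated molecules at ωB97M-V/def2-TZVP//B3LYP-D3(BJ)/def2-SVP in the gas phase. Grimme's treatment of the low modes gives a barrier that comes to 31.3 kcal/mol in free energy (low modes after Grimme, 1 atm) above the separated molecules at ωB97M-V/def2-TZVP//B3LYP-D3(BJ)/def2-SVP in the gas phase. The standard state of a free energy names the pressure or concentration assigned to each species, and for dissolved molecules that is a fixed molarity. The molar scale brings a barrier that comes to 28.7 kcal/mol in free energy (harmonic, 1 M) above the separated molecules at ωB97M-V/def2-TZVP//B3LYP-D3(BJ)/def2-SVP in the gas phase, beside a barrier that comes to 29.4 kcal/mol in free energy (low modes after Grimme, 1 M) above the separated molecules at ωB97M-V/def2-TZVP//B3LYP-D3(BJ)/def2-SVP in the gas phase.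

The starting point is the second choice. Every figure up to here starts from the separated molecules. The reactant end of the path is a complex of the two partners, and that zero gives a barrier that comes to 17.7 kcal/mol in electronic energy above the complex of the two partners at ωB97M-V/def2-TZVP//B3LYP-D3(BJ)/def2-SVP in the gas phase. The same zero carries a barrier that comes to 21.9 kcal/mol in free energy (harmonic, 1 atm) above the complex of the two partners at ωB97M-V/def2-TZVP//B3LYP-D3(BJ)/def2-SVP in the gas phase.

Last comes where the step leads. The path shows a -36.8 kcal/mol reaction energy in electronic energy between the minima at the two ends of the path at B3LYP-D3(BJ)/def2-SVP in the gas phase. The single points give a -40.3 kcal/mol reaction energy in electronic energy between the minima at the two ends of the path at ωB97M-V/def2-TZVP//B3LYP-D3(BJ)/def2-SVP in the gas phase. The two sides stand at a -48.0 kcal/mol reaction energy in electronic energy between the separate, relaxed molecules of the two sides at ωB97M-V/def2-TZVP//B3LYP-D3(BJ)/def2-SVP in the gas phase. The blind forecast of -38.0 kcal/mol for the reaction energy in electronic energy between the separate, relaxed molecules of the two sides at ωB97M-V/def2-TZVP//B3LYP-D3(BJ)/def2-SVP in the gas phase lies 10.0 kcal/mol over the calculated value.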